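In `CC(=O)[C:2](C)=[N+:3]=[N-:1].FC(F)(F)[C:4]#[CH:9]>>CC(=O)[C@:2]1(C)[N:3]=[N:1][C:4](C(F)(F)F)=[CH:9]1` the bonds to make are C2-C9 and N1-C4, and neither is there at the start. As drawn, no bond is lost outright. C2-N3 drops to a single bond, and the triple bond C9-C4 ends up a double bond. N3-N1 is drawn double on both sides. The atoms C2, N3, N1, C4 and C9 close into one ring of five atoms, and a ring of five reacting atoms stands at the transition state of every member of the series.

Every member makes the same two bonds with the same partner, `[CH:9]#[C:4]C(F)(F)F`, which has its trifluoromethyl group on C4 and its hydrogen on C9. In the product the carbon with the trifluoromethyl group is bonded to N1, and the carbon with the hydrogen is bonded to C2.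

The other partner is where the series changes. Lay the four side by side: the acetyl member `CC(=O)[C:2](C)=[N+:3]=[N-:1]`, the ethyl member `CC[C:2](C)=[N+:3]=[N-:1]`, the phenyl member `C[C:2](=[N+:3]=[N-:1])c1ccccc1` and the methoxycarbonyl member `COC(=O)[C:2](C)=[N+:3]=[N-:1]`. C2 carries a methyl group in all four, and beside it the group that varies. That group is bonded straight to C2, one of the reacting atoms, and it stays there in the product, where C2 is the one ring atom with no double bond.

Grouped as drawn, the acetyl and methoxycarbonyl members belong together: both put a carbonyl carbon on C2, and both have an s-trans transition state. The phenyl member puts a ring carbon there, and the ethyl member a methylene carbon.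

For anyone planning this reaction, the open questions are plain. How high is the climb for each group on C2? Which other quantity changes from member to member along with it? How far have the two new bonds got at the top of the climb?

For the energies that come now, unless the sentence names something else, read every energy as electronic energy at ωB97M-V/def2-TZVP on geometries from B3LYP-D3(BJ)/def2-SVP in the gas phase and every barrier as measured from the separated molecules. The calculation ranks the groups on C2 in rising order of the barrier in electronic energy above the separated molecules at ωB97M-V/def2-TZVP//B3LYP-D3(BJ)/def2-SVP in the gas phase: the ethyl member, 5.8 kcal/mol; the phenyl member, 9.5 kcal/mol; the acetyl member, 12.0 kcal/mol, and the methoxycarbonyl member, 12.6 kcal/mol, about the same. The four barriers span a range of 6.8 kcal/mol between the lowest and the highest value of the barrier in electronic energy above the separated molecules at ωB97M-V/def2-TZVP//B3LYP-D3(BJ)/def2-SVP in the gas phase in the series.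

Each member ends in the same kind of ring, with its own group on C2. What does the step give back in each case? Computed, the members stand in rising order of the reaction energy in electronic energy between the separate, relaxed molecules of the two sides at ωB97M-V/def2-TZVP//B3LYP-D3(BJ)/def2-SVP in the gas phase: the ethyl member, -65.2 kcal/mol; the phenyl member, -57.8 kcal/mol; the acetyl member, -53.6 kcal/mol, and the methoxycarbonyl member, -53.1 kcal/mol, about the same.

Does the reaction energy go along with the barrier here?

Among the four members, in every pair that differs in both, the lower barrier in electronic energy above the separated molecules at ωB97M-V/def2-TZVP//B3LYP-D3(BJ)/def2-SVP in the gas phase goes with the lower reaction energy between the separate, relaxed molecules of the two sides.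

Now to the two new bonds themselves. As a yardstick, the bond orders are of Wiberg's kind, in the IAO basis, at B3LYP-D3(BJ)/def2-SVP. Where do C2-C9 and N1-C4 stand at the top of the climb? The transition state is early in all four members. Taking the two bonds as a pair, on average the two forming bonds stand at 22% of their change in bond order at the transition state of the ethyl member, and on average the two forming bonds stand at 25% of their change in bond order at the transition state of the phenyl member. With a carbonyl carbon on C2, on average the two forming bonds stand at 27% of their change in bond order at the transition state of the acetyl member, and on average the two forming bonds stand at 27% of their change in bond order at the transition state of the methoxycarbonyl member.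

The remaining question is how evenly the two bonds change on the way up. In rising order of the synchronicity at the transition state: the ethyl member, 0.79; the phenyl member, 0.85, and the acetyl member, 0.86, and the methoxycarbonyl member, 0.86, about the same.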